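`C/[N:5]=[N+:2](/C)[O-:8].[CH:7]#[CH:6]`

The ring in which the bonds change has five atoms: N5, N2 and O8 from `C/[N:5]=[N+:2](/C)[O-:8]`, and C7 and C6 from `[CH:7]#[CH:6]`. In `C/[N:5]=[N+:2](/C)[O-:8]`, N5 carries a methyl group and is double-bonded to N2. N2 carries the other methyl group and O8, with a formal plus charge on N2 and a formal minus charge on O8. The other partner is a bare triple bond with one hydrogen on each carbon.

The product, `C[N:5]1[CH:7]=[CH:6][O:8][N:2]1C`, closes that ring. Two bonds form, N5-C7 and O8-C6. As drawn, N5-N2 drops to a single bond, and C7-C6 goes from a triple to a double bond. The formal charges are gone from the drawing, and the methyl groups remain on N5 and N2.

Three things are open. Where on the path does the transition state lie? How high is it? And do N5-C7 and O8-C6 change together or one after the other?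

The path needs a scale. For all that comes next, energies are given in electronic energy at B3LYP-D3(BJ)/def2-SVP in the gas phase, unless something else is named, and a barrier is counted from the complex of the two partners. The bonds are watched by length and by order, and charges are IAO charges and bond orders are Wiberg bond orders in the IAO basis.

The two gaps to watch are N5-C7 and O8-C6, each joining an atom of one partner to an atom of the other. Here they are on the climb. 26% into the stretch of the path in which the bonds change, the electronic energy at B3LYP-D3(BJ)/def2-SVP in the gas phase stands at 22.1 kcal/mol above the complex of the two partners; N5-C7 is 2.28 Å long (bond order 0.18), O8-C6 is 2.17 Å long (0.19).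

The next place to look is the top of the climb. Where does it lie? The transition state lies at 45% of the stretch of the path in which the bonds change, and judged by how far the bond changes have come, the transition state is early.

How high is that top? The calculation gives a barrier in electronic energy above the complex of the two partners at B3LYP-D3(BJ)/def2-SVP in the gas phase that comes to 27.4 kcal/mol. Beside it stands a barrier in electronic energy above the complex of the two partners at ωB97M-V/def2-TZVP//B3LYP-D3(BJ)/def2-SVP in the gas phase that comes to 31.3 kcal/mol.

Now the two new bonds, and the question of their order. Along the path N5-C7 and O8-C6 change together, and at the transition state, N5-C7 and O8-C6 are about equally far along. Measured by progress, N5-C7 reaches half of its change at 52% of the stretch of the path in which the bonds change, and O8-C6 reaches half of its change at 54% of that stretch.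

How many stages does the path have? The path has a single stage.

What remains is the product end of the stretch, with the same two bonds to look at in the five-membered ring. 96% into the stretch of the path in which the bonds change, the electronic energy at B3LYP-D3(BJ)/def2-SVP in the gas phase stands at 17.6 kcal/mol below the complex of the two partners; N5-C7 is 1.56 Å long (bond order 0.95), O8-C6 is 1.47 Å long (0.99).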